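`N#C[C:1]#[N+:6][N-:8]c1ccccc1.CCC[C:7]#[N:4]`

Two bonds have to be made in this step, C1-N4 and N8-C7, and none has to break. You are joining two molecules at two places. Here is the reaction as drawn: `N#C[C:1]#[N+:6][N-:8]c1ccccc1.CCC[C:7]#[N:4]>>CCC[c:7]1[n:8](-c2ccccc2)[n:6][c:1](C#N)[n:4]1`. As drawn, from left to right, this step is a 1,3-dipolar cycloaddition of a nitrile imine to a cyano group.

Take the left partner atom by atom. C1 carries a cyano group and is triple-bonded to N6, which bears the formal plus charge. N6 is joined to N8, which bears the formal minus charge and a phenyl ring. Now the right partner. C7 carries a propyl chain and is triple-bonded to N4. So you have a chain of three atoms, C1, N6 and N8, and a pair of atoms, C7 and N4. Join the two ends of the chain to the pair and you have a ring. Go round it and you meet C7, N8, N6, C1, N4 and then C7 again. The product has a five-membered ring with three nitrogens and two carbons. C1 keeps its cyano group, C7 its propyl chain and N8 its phenyl ring. C1-N6 and N4-C7 are triple bonds on the left and ring bonds on the right. Keep your eye on C1, N4, N8 and C7 from here on, the four atoms that take part in the two new bonds.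

Three things are open, and you will meet each as a question on the way. You need two conventions from here on. Unless something else is named, an energy here is an electronic energy at B3LYP-D3(BJ)/def2-SVP in the gas phase and a barrier is counted from the complex of the two partners. Bond orders are Wiberg bond orders in the IAO basis.

Where does the transition state lie? The transition state is reached at 19% of the stretch of the path in which the bonds change. Now look at C1-N4 and N8-C7 there: 19% of the way along the stretch of the path in which the bonds change, the electronic energy at B3LYP-D3(BJ)/def2-SVP in the gas phase lies 9.4 kcal/mol above the complex of the two partners; C1-N4 measures 2.04 Å (bond order 0.29), N8-C7 measures 2.48 Å (0.14).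

How high is the climb to the transition state? The calculation gives a 9.4 kcal/mol barrier at B3LYP-D3(BJ)/def2-SVP in the gas phase, in electronic energy, above the complex of the two partners, and beside it stands a 10.2 kcal/mol barrier at ωB97M-V/def2-TZVP//B3LYP-D3(BJ)/def2-SVP in the gas phase, in electronic energy, above the complex of the two partners.

How far have the bond changes come at the transition state? Judged by how far the bond changes have come at the transition state, 17% on average (under 40% early, over 60% late), the transition state is early; the per cent of the stretch says where it lies on the way, which is another measure.

Do C1-N4 and N8-C7 change together, or one after the other? Along the path C1-N4 changes before N8-C7. Take each bond on its own: C1-N4 is half changed at 34% of the stretch of the path in which the bonds change, and N8-C7 is half changed at 66% of that stretch. The path has a single stage.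

Now look again at C1-N4 and N8-C7: 97% of the way along the stretch of the path in which the bonds change, the electronic energy at B3LYP-D3(BJ)/def2-SVP in the gas phase lies 49.5 kcal/mol below the complex of the two partners; C1-N4 measures 1.37 Å (bond order 1.23), N8-C7 measures 1.50 Å (1.13). From the point at 97% of that stretch the energy has 20.8 kcal/mol yet to fall to the minimum at the product end of the path. The calculation finds a -70.3 kcal/mol reaction energy at B3LYP-D3(BJ)/def2-SVP in the gas phase, in electronic energy, between the minima at the two ends of the path.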